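I start with the drawing. One reaction is `c1coc(/[CH:1]=[CH:7]/[CH:9]=[CH2:2])c1.CCC[CH:8]=[O:4]>>CCC[C@H:8]1[C@@H:1](c2ccco2)[CH:7]=[CH:9][CH2:2][O:4]1`. The diene is `[CH2:2]=[CH:9]/[CH:7]=[CH:1]/c1ccco1` and the aldehyde is `CCC[CH:8]=[O:4]`. The 2-furyl group sits on C1, one end of the diene. C2 is the other end. C8 is the aldehyde carbon and O4 is its oxygen. I see C1-C8 form and C2-O4 form. C7-C9 rises to a double bond. C1-C7 drops to a single bond, and C9-C2 and C8-O4 drop to single bonds as well. The product `CCC[C@@H]1OCC=C[C@@H]1c1ccco1` has a six-membered ring.

The second reaction changes one thing. Its diene is `[CH2:2]=[CH:9]/[CH:7]=[CH:1]/C(C)=O`, with an acetyl group on C1 in place of the 2-furyl group. The aldehyde stays. The change sits directly on an atom that takes a new bond.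

The forecaster reasoned that the diene would feed electron density into the empty orbital of the aldehyde carbonyl. It reasoned that the barrier would depend on how electron-rich C1 is. The 2-furyl group was thought to push density into the diene and pull the barrier down. The forecaster expected the acetyl group to withdraw density from the diene. A diene and an aldehyde both poor in electrons would be a badly matched pair. The forecaster concluded that the 2-furyl member would have the lower barrier. It guessed the size of that gap as well.

The setting, unless another is named: electronic energy, ωB97M-V/def2-TZVP//B3LYP-D3(BJ)/def2-SVP, the gas phase, with a barrier measured from the separated molecules. The blind forecast that the 2-furyl member would have the lower barrier does not hold: the barrier in electronic energy above the separated molecules at ωB97M-V/def2-TZVP//B3LYP-D3(BJ)/def2-SVP in the gas phase for the 2-furyl member, 27.1 kcal/mol, is higher than that for the acetyl member, 25.1 kcal/mol. As for the size of the gap, the blind forecast of 4.0 kcal/mol for the gap by which the 2-furyl member would lie below the other, both barriers taken in electronic energy above the separated molecules at ωB97M-V/def2-TZVP//B3LYP-D3(BJ)/def2-SVP in the gas phase, came out 6.0 kcal/mol too large. I write the change down and commit to it. The barrier in electronic energy above the separated molecules at ωB97M-V/def2-TZVP//B3LYP-D3(BJ)/def2-SVP in the gas phase of the acetyl member lies 2.0 kcal/mol below that of the 2-furyl member.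

Now I go to the transition states. Bond orders are Wiberg bond orders in the IAO basis and charges are IAO charges, at B3LYP-D3(BJ)/def2-SVP. The varied group stands on C1. The bond to ask about next is C1-C8, and then C2-O4. At the transition state of the 2-furyl member, C2-O4 and C1-C8 are about equally far along. C2-O4 and C1-C8 are about equally far along at the transition state of the acetyl member. The transition state is central in both members. The two members are about the same in the C1-C8 distance, the C2-O4 distance, the charge on C2 and the charge on O4, all at the transition state.

I turn to the two carbons of the new carbon-carbon bond. The charge on C1 at the transition state of the 2-furyl member, -0.17 e, is more positive than that at the transition state of the acetyl member, -0.22 e. On C8 I read 0.17 e on C8 at the transition state of the 2-furyl member, beside 0.19 e on C8 at the transition state of the acetyl member.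

Where does each step end? The reaction energy in electronic energy between the separate, relaxed molecules of the two sides at ωB97M-V/def2-TZVP//B3LYP-D3(BJ)/def2-SVP in the gas phase for the acetyl member, -24.1 kcal/mol, is lower than that for the 2-furyl member, -22.6 kcal/mol.

One more pair of barriers remains. The barrier in electronic energy above the separated molecules at B3LYP-D3(BJ)/def2-SVP in the gas phase for the 2-furyl member, 23.4 kcal/mol, is higher than that for the acetyl member, 20.4 kcal/mol.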